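A: The forecaster saw the drawn structures, the two bonds that change, the method and the medium, and no number from the calculation. Here is the step as drawn: `FC(F)(Oc1ccc(C[N:7]([C@H]2Cn3cc(nc3OC2)[N+]([O-])=O)CCC[CH2:4][Br:1])c(c1)OCc1ccccc1)F>>c1c([N+]([O-])=O)nc2OC[C@@H]([N+:7]3(CCC[CH2:4]3)Cc3c(cc(cc3)OC(F)(F)F)OCc3ccccc3)Cn21.[Br-:1]`

B: What can be read off the drawing?

A: C4 is the terminal carbon of the chain on N7, and it bears Br1. The product carries a five-membered ammonium ring, and bromide stands apart from it. N7-C4 forms and C4-Br1 breaks. The change drawn is a ring closure in which an amine displaces bromide from its own chain.

B: How did the forecaster reason toward a barrier?

A: The forecaster reasoned that two neutral groups become a cation and an anion, and that nothing would solvate that separation in the gas phase. It expected only the attraction between bromide and the nascent ammonium centre to help. The forecaster thought the short tether would bend the nitrogen-carbon-bromine angle away from linear and add some cost. It judged that the nitroimidazole framework and the aryl ring would slightly reduce the nucleophilicity of N7.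

B: Anything on the other side of the balance?

A: The forecaster argued that the polarisable molecule could stabilise the charges, and that bromide should be a good leaving group.

B: And the transition state?

A: It expected a fairly late transition state, with C4-Br1 stretched beyond its normal length. The forecaster reasoned that charge separation would demand this, so N7-C4 should be fairly advanced and remain longer than in the product.

B: How high is the climb, then?

A: The source of structures and energies is OrbMol v2, a neural network potential. The measure is gas-phase electronic energy, from the starting minimum. For this ring closure the calculation shows a barrier that comes to 31.5 kcal/mol. The blind forecast of 23.0 kcal/mol for the barrier ended up 8.5 kcal/mol too low. The path was traced from one starting conformer.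

B: What separates reactant and product?

A: The step carries a 4.3 kcal/mol reaction energy from one end of the path to the other, where the products stay together as an ion pair.

B: Now the bonds. What about N7-C4?

A: The bond orders are of Wiberg's kind, computed with GFN2-xTB. The optimised structures give N7-C4 measuring 1.54 Å at the product end of the path. Against that stands N7-C4 at 1.97 Å in the transition state, with an N7-C4 bond order of 0.36. The forecast of 2.05 Å for N7-C4 lay 0.08 Å too long.

B: And C4-Br1?

A: The computed geometry has C4-Br1 measuring 1.95 Å at the reactant end of the path. Beside that stands C4-Br1 at 2.57 Å at the saddle point, with a C4-Br1 bond order of 0.51. The forecast of 2.55 Å for C4-Br1 was 0.02 Å too short. The potential aims to copy ωB97M-V/def2-TZVPD. The reaction energy is uphill only because nothing solvates the ions in the gas phase: in a polar solvent such a ring closure runs downhill, to the ammonium salt.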